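On seeing the two structures, the forecaster thought that the substituents would set the polarity of this step. The step as drawn is `CC(=O)[N-:6]/[N+:8](C)=[N:3]/C(F)(F)F.CS[C:1]#[CH:7]>>CS[C:1]1=[CH:7][N:3](C(F)(F)F)[N:8](C)[N:6]1C(C)=O`. The step drawn here, read from left to right, is a 1,3-dipolar cycloaddition of an azimine to an alkyne. Partner A is `CC(=O)[N-:6]/[N+:8](C)=[N:3]/C(F)(F)F`, which bears N3, N6 and N8, and partner B is `[CH:7]#[C:1]SC`, which bears C1 and C7.

N8 stands between N3 and N6 and bears a methyl group and the formal positive charge. N6 bears the acetyl group and the formal negative charge, and N3 bears the trifluoromethyl group. On the alkyne, C1 bears the methylthio group and C7 bears a hydrogen. Two bonds must form, N3-C7 and N6-C1, and they close a five-membered ring of N3, N8, N6, C1 and C7.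

The forecaster reasoned that the lone pairs of the methylthio group would push electron density toward C7, and that C7 would then be the nucleophilic end of the alkyne. It reasoned too that C1 would be the carbon that accepts electrons. The acetyl group should drain the negative charge of N6 into its carbonyl, and the trifluoromethyl group should strip density from N3. The forecaster concluded that electrophilic N3 would pair with C7 and that nucleophilic N6 would pair with C1. It expected N3-C7 to be the shorter forming bond at the transition state and N6-C1 to be the longer one.

For the barrier, the forecaster thought that the central positive nitrogen would make the dipole fairly reactive. It also thought that the acetyl and trifluoromethyl groups would stabilize the dipole and hold that reactivity back. The forecaster weighed these against each other and guessed a value for the climb from the complex of the two partners. It reasoned that the forming bonds would still be long while the dipole would already be bent toward the ring. The forecaster concluded that the transition state should sit midway along the path.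

Now to the calculation, where the path has a single stage, and the saddle point carries a single imaginary frequency of 349i cm-1. The optimised structure has an N3-C7 distance of 2.05 Å at the transition state. The forecast of 2.10 Å for N3-C7 was 0.05 Å too long, which counts as a hit. Across the ring the saddle point shows an N6-C1 distance of 2.31 Å. The forecast of 2.42 Å for N6-C1 was 0.11 Å too long, which counts as a hit. Once the ring has closed, the path ends with an N3-C7 distance of 1.44 Å at the product end of the path and an N6-C1 distance of 1.42 Å.

Distances tell only part of what a chemist wants to know about the bonds. By bond order is meant the Wiberg bond order in the IAO basis, by charge the IAO charge, at B3LYP-D3(BJ)/def2-SVP. The saddle point has a bond order of 0.37 for N3-C7 at the transition state and a bond order of 0.26 for N6-C1. The bonds already present in the two partners stand at a bond order of 1.27 for N3-N8, a bond order of 2.38 for C7-C1 and a bond order of 1.34 for N6-N8. N3-C7 stands at 37% of its change in bond order, and N6-C1 stands at 24% of its change in bond order. The two forming bonds have made 31% of their change in bond order on average. The blind forecast that the transition state would be central does not hold: this is an early transition state. As for the motion across the saddle point, N3-C7 makes up 57% of the stretching of the two forming bonds in the imaginary mode, and N6-C1 makes up 43% of the stretching of the two forming bonds in the imaginary mode.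

Next come the frontier orbitals of the two molecules. Here the gap from the HOMO of partner B to the LUMO of partner A at B3LYP-D3(BJ)/def2-SVP, 3.8 eV, is smaller than the gap from the HOMO of partner A to the LUMO of partner B at B3LYP-D3(BJ)/def2-SVP, 7.3 eV.

That leaves the energies. Barriers are counted from the complex of the two partners; unless something else is named they are given in electronic energy, in the gas phase, at ωB97X-D/def2-TZVP//B3LYP-D3(BJ)/def2-SVP. Getting each partner ready for the saddle point has its price: the electronic distortion energy of partner B at B3LYP-D3(BJ)/def2-SVP in the gas phase, 10.4 kcal/mol, is smaller than that of partner A, 11.9 kcal/mol. The 11.9 kcal/mol of electronic energy to distort partner A, the 10.4 kcal/mol of electronic energy to distort partner B and the electronic interaction energy of -15.6 kcal/mol between them add up to the barrier of 6.7 kcal/mol in electronic energy above the separated molecules at B3LYP-D3(BJ)/def2-SVP in the gas phase. Between the two ends of the path stands a reaction energy of -53.2 kcal/mol in electronic energy between the minima at the two ends of the path at ωB97X-D/def2-TZVP//B3LYP-D3(BJ)/def2-SVP in the gas phase. The climb to the saddle point itself comes out as a 21.2 kcal/mol barrier in electronic energy above the complex of the two partners at ωB97X-D/def2-TZVP//B3LYP-D3(BJ)/def2-SVP in the gas phase. The blind forecast of 18.0 kcal/mol for the barrier in electronic energy above the complex of the two partners at ωB97X-D/def2-TZVP//B3LYP-D3(BJ)/def2-SVP in the gas phase was 3.2 kcal/mol too low.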